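The first molecule, `c1ccc([C:5]#[N+:9][S-:2])cc1`, carries a phenyl ring on C5, and C5 is joined through N9 to the terminal S2, which bears the formal negative charge. The second, `C/[CH:4]=[CH:8]\c1ccoc1`, has a methyl group on C4 and a furyl ring on C8, with the double bond between these two carbons. Each end of the first molecule can bond to either end of the second, and that gives a fork.

On path 1, `c1ccc([C:5]#[N+:9][S-:2])cc1.C/[CH:4]=[CH:8]\c1ccoc1>>C[C@H:4]1[C:5](c2ccccc2)=[N:9][S:2][C@H:8]1c1ccoc1`, C5-C4 and S2-C8 form, and the product `C[C@H]1C(c2ccccc2)=NS[C@H]1c1ccoc1` has the phenyl-bearing carbon beside the methyl-bearing carbon, with sulfur on the furyl-bearing carbon. On path 2, `c1ccc([C:5]#[N+:9][S-:2])cc1.C/[CH:4]=[CH:8]\c1ccoc1>>C[C@H:4]1[S:2][N:9]=[C:5](c2ccccc2)[C@H:8]1c1ccoc1`, C5-C8 and S2-C4 form, and the product `C[C@H:4]1[S:2][N:9]=[C:5](c2ccccc2)[C@H:8]1c1ccoc1` has the phenyl-bearing carbon beside the furyl-bearing carbon, with sulfur on the methyl-bearing carbon. Each product as drawn holds a five-membered ring. The new bonds are the same in kind on both paths, one carbon-carbon and one sulfur-carbon. On either path C4-C8 drops to a single bond, and C5-N9 drops from a triple to a double bond.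

The forecaster reasoned that the filled orbital of the alkene would be largest on C4, away from the furyl ring. It expected the empty orbital of the other molecule to be concentrated on C5. The forecaster argued that C5 and C4 would be the best-matched pair and that S2 would then bond to C8. It reasoned that any charge developing on C8 would be spread into the furyl ring. The forecaster thought that path 2 would leave that charge on C4, with poor support from the methyl group. It thought that path 2 would also put the phenyl ring directly beside the furyl ring, to the cost of that path. The forecaster expected that path 1 would have the lower barrier, and it guessed a definite size for the gap.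

Unless something else is named, an energy here is an electronic energy at ωB97M-V/def2-TZVP on geometries from B3LYP-D3(BJ)/def2-SVP in the gas phase and a barrier is counted from the separated molecules. On the order of the two barriers, the blind forecast that path 1 would have the lower barrier does not hold: the barrier in electronic energy above the separated molecules at ωB97M-V/def2-TZVP//B3LYP-D3(BJ)/def2-SVP in the gas phase on path 1, 11.6 kcal/mol, is higher than that on path 2, 9.5 kcal/mol. The blind forecast of 2.5 kcal/mol for the gap by which path 1 would lie below the other, both barriers taken in electronic energy above the separated molecules at ωB97M-V/def2-TZVP//B3LYP-D3(BJ)/def2-SVP in the gas phase, came out 4.6 kcal/mol too large.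

The two transition states can now be taken in turn. By bond order is meant the Wiberg bond order in the IAO basis, at B3LYP-D3(BJ)/def2-SVP. The optimised structure on path 1 has lengths of 2.20 Å for C5-C4 and 2.82 Å for S2-C8 at the transition state of path 1. In terms of bond order, C5-C4 has covered 33% of the way to its product bond order, and S2-C8 has covered 23% of the way to its product bond order. Path 2 reaches its saddle point with lengths of 2.21 Å for C5-C8 and 2.59 Å for S2-C4 at the transition state of path 2. Here C5-C8 has covered 32% of the way to its product bond order, and S2-C4 has covered 35% of the way to its product bond order. At the transition state of path 2, S2-C4 and C5-C8 are about equally far along. For the position of the saddle points along the two paths, the transition state is early in both paths.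

Setting the two barriers side by side, the barrier in electronic energy above the separated molecules at ωB97M-V/def2-TZVP//B3LYP-D3(BJ)/def2-SVP in the gas phase of path 2 lies 2.1 kcal/mol below that of path 1. At ωB97M-V/def2-TZVP, path 2 is favoured over path 1, of the paths computed. The levels tried do not all name the same winner.

The products of the two paths are the next point of comparison. For the overall step, the reaction energy in electronic energy between the separate, relaxed molecules of the two sides at ωB97M-V/def2-TZVP//B3LYP-D3(BJ)/def2-SVP in the gas phase on path 1, -49.7 kcal/mol, and that on path 2, -50.7 kcal/mol, are about the same. For the level that supplied the geometries, the barrier in electronic energy above the separated molecules at B3LYP-D3(BJ)/def2-SVP in the gas phase on path 1, 6.3 kcal/mol, and that on path 2, 6.3 kcal/mol, are about the same.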